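`[CH:3]#[N+:8][S-:6].CC(C)[C:5]1=[CH:4]CCC1`

A hydrogen on C3, an isopropyl group on C5 and a hydrogen on C4 stand at the reacting atoms of `[CH:3]#[N+:8][S-:6].CC(C)[C:5]1=[CH:4]CCC1>>CC(C)[C@@:5]12CCC[C@@H:4]1[S:6][N:8]=[CH:3]2`. The step drawn here, read from left to right, is a 1,3-dipolar cycloaddition of a nitrile sulfide to an alkene. The nitrile sulfide is an open chain of three heavy atoms: C3 bears its hydrogen and a triple bond to N8, and N8 bears S6. Its formal charges are drawn as positive on N8 and negative on S6. C3 and S6 are the two ends of the chain, and N8 stands between them. The chain carries no substituent beyond the hydrogen on C3. The alkene is a cyclopentene, a five-membered carbon ring with its double bond between C5 and C4. C5 bears the isopropyl group and a ring methylene group, and it has no hydrogen. C4 bears one hydrogen and a ring methylene group. The two alkene carbons therefore differ in what they carry. The three methylene groups of the ring stand outside the bond changes. Two bonds form: C3-C5 joins the carbon end of the chain to the alkene carbon with the isopropyl group, and S6-C4 joins the sulfur end to the alkene carbon with the hydrogen. C3-N8 drops to a double bond, and C5-C4 drops to a single bond. The product is drawn without formal charges. Its new five-membered ring holds C3, N8, S6, C4 and C5 and shares C5 and C4 with the carbon ring. C5 now bears four carbons, and C4 bears sulfur and hydrogen. Gas phase, electronic energies, barriers from the separated molecules; the geometries come from B3LYP-D3(BJ)/def2-SVP. At B3LYP-D3(BJ)/def2-SVP this step's barrier is 4.1 kcal/mol, at B3LYP-D3(BJ)/def2-TZVP 6.8 kcal/mol: a move by +2.7 kcal/mol. The class's own record, 453 steps computed alike: a median move of +3.0 kcal/mol, eight of ten from +2.2 kcal/mol to +4.1 kcal/mol: this step lies inside that span. For a next step of this class computed alike: add the class's median to the barrier at B3LYP-D3(BJ)/def2-SVP and allow for 1.1 kcal/mol: so near the sum came to the barrier at B3LYP-D3(BJ)/def2-TZVP in eight of ten or more of these steps. Held against this step: the sum, 7.1 kcal/mol, lies 0.3 kcal/mol from the barrier at B3LYP-D3(BJ)/def2-TZVP, 6.8 kcal/mol: inside the allowance.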